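On the left of `C[C:3]#[N+:4][N-:2]/[CH:5]=[N:8]/c1ccc([N+](=O)[O-])cc1>>C[c:3]1[n:4][n:2][cH:5][n:8]1-c1ccc([N+](=O)[O-])cc1`, a methyl group sits on C3, a single hydrogen on C5 and a nitrophenyl ring on N8. C3 is joined to N4 by a triple bond. N4 carries a formal positive charge and its neighbour N2 a formal negative one. N2 is bonded to C5, and C5 is joined to N8 by a double bond.

What has to change between the two structures? The chain C3, N4, N2, C5, N8 has five atoms, with C3 and N8 at its ends. C3-N8 forms, so a five-membered ring closes, and the methyl group, the hydrogen and the nitrophenyl ring stay on the atoms that carried them. In the drawn product, N2-C5 rises to a double bond and C5-N8 drops to a single bond. The formal charges on N4 and N2 are gone, and C3-N4 is drawn as a double bond in the ring.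

As drawn, from left to right, this step is a ring closure of an N-imidoyl nitrile imine to a 4H-1,2,4-triazole.

Where was the geometry found, and how high is the barrier to this closure? The saddle point and the minima on both sides were optimised at B3LYP-D3(BJ)/def2-SVP. The level is B3LYP-D3(BJ)/def2-SVP in the gas phase and the energies are given in electronic energy, unless something else is named; a barrier is counted from the minimum at the reactant end of the path. Closing C3-N8 meets a barrier of 6.7 kcal/mol in electronic energy above the minimum at the reactant end of the path at B3LYP-D3(BJ)/def2-SVP in the gas phase. The ring closure has a reaction energy in electronic energy between the minima at the two ends of the path at B3LYP-D3(BJ)/def2-SVP in the gas phase that comes to -44.7 kcal/mol.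

What becomes of these numbers in a single point at B3LYP-D3(BJ)/6-31G(d), with the saddle point and the minima left as they are? The step there shows a barrier of 5.5 kcal/mol in electronic energy above the minimum at the reactant end of the path at B3LYP-D3(BJ)/6-31G(d)//B3LYP-D3(BJ)/def2-SVP in the gas phase. The ring closure comes with a reaction energy in electronic energy between the minima at the two ends of the path at B3LYP-D3(BJ)/6-31G(d)//B3LYP-D3(BJ)/def2-SVP in the gas phase that comes to -47.0 kcal/mol. In electronic energy in the gas phase, the change from B3LYP-D3(BJ)/def2-SVP to B3LYP-D3(BJ)/6-31G(d)//B3LYP-D3(BJ)/def2-SVP lowers the barrier, counted from the minimum at the reactant end of the path, by 1.2 kcal/mol.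

The next question concerns a different pairing of method and basis set: what does ωB97X-D/6-311+G(d,p) give for this same saddle point and its two minima? The calculation finds a barrier of 6.0 kcal/mol in electronic energy above the minimum at the reactant end of the path at ωB97X-D/6-311+G(d,p)//B3LYP-D3(BJ)/def2-SVP in the gas phase. For the ring closure there is a reaction energy in electronic energy between the minima at the two ends of the path at ωB97X-D/6-311+G(d,p)//B3LYP-D3(BJ)/def2-SVP in the gas phase that comes to -51.0 kcal/mol. In electronic energy in the gas phase, the change from B3LYP-D3(BJ)/def2-SVP to ωB97X-D/6-311+G(d,p)//B3LYP-D3(BJ)/def2-SVP moves the barrier, counted from the minimum at the reactant end of the path, by 0.7 kcal/mol, which counts as about the same.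

One level remains to ask about, with the basis set changed once again: what do single points at ωB97X-D/def2-TZVP give? Here the closure of the five-membered ring meets a barrier of 6.6 kcal/mol in electronic energy above the minimum at the reactant end of the path at ωB97X-D/def2-TZVP//B3LYP-D3(BJ)/def2-SVP in the gas phase. The step as a whole has a reaction energy in electronic energy between the minima at the two ends of the path at ωB97X-D/def2-TZVP//B3LYP-D3(BJ)/def2-SVP in the gas phase that comes to -50.7 kcal/mol. In electronic energy in the gas phase, the change from B3LYP-D3(BJ)/def2-SVP to ωB97X-D/def2-TZVP//B3LYP-D3(BJ)/def2-SVP moves the barrier, counted from the minimum at the reactant end of the path, by 0.1 kcal/mol, which counts as about the same.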